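The ring in which the bonds change at the saddle point of `CO[C:5](=[CH2:9])[CH2:2][O:3][C:6]#[N:7]>>CO[C:5]([CH2:9][N:7]=[C:6]=[O:3])=[CH2:2]` holds six atoms, which run C5, C2, O3, C6, N7, C9 and back to C5.

What is the starting molecule? `[CH2:9]=[C:5]([CH2:2][O:3][C:6]#[N:7])OC` is an allylic cyanate. Its allyl unit is made of the three carbons C2, C5 and C9, with a double bond between C5 and C9 and a single bond between C2 and C5. O3 sits on C2, and the cyano group, C6 triply bonded to N7, sits on O3.

What does it become? `[CH2:2]=[C:5]([CH2:9][N:7]=[C:6]=[O:3])OC` is an allylic isocyanate. The same three carbons form its allyl unit, now with the double bond between C2 and C5. C9 carries N7, N7 is double-bonded to C6, and C6 is double-bonded to O3. The two molecules are isomers: no atom enters or leaves, and neither structure carries a formal charge.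

The step drawn here, read from left to right, is a [3,3]-sigmatropic rearrangement of an allylic cyanate or thiocyanate to an isocyanate or isothiocyanate.

Which bonds form and which break? One bond forms, N7-C9, and one breaks, O3-C2. The oxygen end of the cyanate group thus lets go of C2, and its nitrogen end becomes attached to C9, at the opposite end of the allyl unit.

What happens to the bonds in between? Four of them change their order as drawn. C6-O3 rises to a double bond, and N7-C6 goes from a triple to a double bond. In the allyl unit, C2-C5 rises to a double bond and C5-C9 drops to a single bond.

What does the step bear at its reacting atoms? The methoxy group stands on C5, the central carbon of the allyl unit, and C5 carries no hydrogen. That group is thus next to both C2, the carbon of the breaking bond, and C9, the carbon of the forming bond. C2 and C9 are methylene carbons, each with two hydrogens, in the reactant and in the product alike. C6 carries no hydrogen and is bonded to O3 and N7 alone.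

Energies are electronic, at B3LYP-D3(BJ)/def2-SVP in the gas phase, counted from the minimum at the reactant end of the path; how far a bond has come means the share made of its change in Wiberg bond order between the path's two ends. The step has a barrier of 19.0 kcal/mol and a reaction energy of -27.5 kcal/mol. At the saddle point N7-C9 measures 2.41 Å (bond order 0.19) and O3-C2 measures 2.07 Å (bond order 0.33).

At the saddle point the two forming and breaking bonds have come 41% of their way on the mean; its class, 162 steps computed alike, has a median of 38%, with eight of ten from 34% to 41%: this step lies at the upper edge of that span, within a point of its end. Up to a reaction energy of -29.8 kcal/mol, their median, these steps make up the more downhill half, with saddle points at a median of 36%; the other half at 40%: in this class the bonds have come less far at the saddle points of the more downhill steps; this step is of the less downhill half. Over 87 classes computed alike the classes' saddle points lie at a median of 27% in the most downhill third of the classes, by their median reaction energies (-107.9 kcal/mol to -31.5 kcal/mol), of 39% in the middle third and of 51% in the third at the uphill end (-9.5 kcal/mol to +39.7 kcal/mol); this step's class, at -29.8 kcal/mol, stands in the middle third; for related steps textbooks know this direction, the more downhill the earlier the saddle point, as the Hammond postulate. On a next step of this step's class allow for 4 points to either side of the class's median: eight of ten or more of its steps lie within that; less far the more downhill that next step is.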